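`C[Si](C)(C)[CH:6]=[C:2]=O.CC(C)[CH:5]=[O:4]`

Two bonds have to be made, C6-C5 and C2-O4, and I read them off this reaction: `C[Si](C)(C)[CH:6]=[C:2]=O.CC(C)[CH:5]=[O:4]>>CC(C)[C@H:5]1[C@H:6]([Si](C)(C)C)[C:2](=O)[O:4]1`. I take the left side in turn. C6 carries the trimethylsilyl group and one hydrogen. It is double-bonded to C2. C2 also holds a doubly bonded oxygen, and that oxygen is still a carbonyl oxygen on the right side. In the second molecule, C5 carries the isopropyl group and one hydrogen. It is double-bonded to O4.

Now the right side. C6 is joined to C5 and C2 is joined to O4, so a ring closes. The ring holds C5, C6, C2 and O4, four atoms. C6-C2 drops to a single bond. C5-O4 drops to a single bond. C5 and C6 are stereocentres as drawn, and each keeps its hydrogen.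

As drawn, from left to right, this step is a [2+2] cycloaddition of a ketene with a carbonyl compound to a beta-lactone.

That settles the bonds. Now I turn to the energy. I take the saddle point and the minima on both sides as optimised at B3LYP-D3(BJ)/def2-SVP. Every other level here is a single point on those geometries. Three questions stay open. How high is the barrier at each level? What is the reaction energy at each level? How far does each barrier stand from the one at the geometry's own level?

Energies are given in electronic energy at B3LYP-D3(BJ)/def2-SVP in the gas phase, unless something else is named, and a barrier is counted from the separated molecules.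

I begin with the level of the geometry. The calculation has a barrier of 25.9 kcal/mol in electronic energy above the separated molecules at B3LYP-D3(BJ)/def2-SVP in the gas phase. What does a change of basis set alone give? Here I get a barrier of 28.9 kcal/mol in electronic energy above the separated molecules at B3LYP-D3(BJ)/def2-TZVP//B3LYP-D3(BJ)/def2-SVP in the gas phase. Now I change the functional and go through three basis sets in turn. I start with a barrier of 28.2 kcal/mol in electronic energy above the separated molecules at M06-2X/6-31G(d)//B3LYP-D3(BJ)/def2-SVP in the gas phase. Next comes a barrier of 31.1 kcal/mol in electronic energy above the separated molecules at M06-2X/6-311+G(d,p)//B3LYP-D3(BJ)/def2-SVP in the gas phase. The list of barriers closes with a barrier of 31.4 kcal/mol in electronic energy above the separated molecules at M06-2X/def2-TZVP//B3LYP-D3(BJ)/def2-SVP in the gas phase.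

Now the two ends of the step. What lies between the separated reactants and the ring? I keep the same order of levels. I begin with a reaction energy in electronic energy between the separate, relaxed molecules of the two sides at B3LYP-D3(BJ)/def2-SVP in the gas phase that comes to -26.8 kcal/mol. The change of basis set brings a reaction energy in electronic energy between the separate, relaxed molecules of the two sides at B3LYP-D3(BJ)/def2-TZVP//B3LYP-D3(BJ)/def2-SVP in the gas phase that comes to -20.1 kcal/mol. With the change of functional I have a reaction energy in electronic energy between the separate, relaxed molecules of the two sides at M06-2X/6-31G(d)//B3LYP-D3(BJ)/def2-SVP in the gas phase that comes to -30.8 kcal/mol. Then comes a reaction energy in electronic energy between the separate, relaxed molecules of the two sides at M06-2X/6-311+G(d,p)//B3LYP-D3(BJ)/def2-SVP in the gas phase that comes to -25.6 kcal/mol. The list ends with a reaction energy in electronic energy between the separate, relaxed molecules of the two sides at M06-2X/def2-TZVP//B3LYP-D3(BJ)/def2-SVP in the gas phase that comes to -24.7 kcal/mol.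

Back to the saddle point, for the third question. I take each level against the geometry's own level, one at a time. For the change of basis set, going from B3LYP-D3(BJ)/def2-SVP to B3LYP-D3(BJ)/def2-TZVP//B3LYP-D3(BJ)/def2-SVP, in electronic energy in the gas phase, raises the barrier, counted from the separated molecules, by 3.0 kcal/mol. Turning to the change of functional, going from B3LYP-D3(BJ)/def2-SVP to M06-2X/6-31G(d)//B3LYP-D3(BJ)/def2-SVP, in electronic energy in the gas phase, raises the barrier, counted from the separated molecules, by 2.3 kcal/mol. Next in line, going from B3LYP-D3(BJ)/def2-SVP to M06-2X/6-311+G(d,p)//B3LYP-D3(BJ)/def2-SVP, in electronic energy in the gas phase, raises the barrier, counted from the separated molecules, by 5.2 kcal/mol. To close the list, going from B3LYP-D3(BJ)/def2-SVP to M06-2X/def2-TZVP//B3LYP-D3(BJ)/def2-SVP, in electronic energy in the gas phase, raises the barrier, counted from the separated molecules, by 5.5 kcal/mol.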